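Which bonds do you have to make and break in `O=C[C:7]([CH:6]=[CH2:2])=[CH2:8].C1CC[C:5](=[S:4])C1>>O=C[C:7]1=[CH:6][CH2:2][C:5]2(CCCC2)[S:4][CH2:8]1`? As drawn, from left to right, this step is a hetero-Diels-Alder reaction of a diene with a thiocarbonyl compound. You make two bonds, C2-C5 and C8-S4. And what do you break? No bond is lost outright. C5-S4 drops to a single bond, C2-C6 drops to a single bond, C7-C8 drops to a single bond, and C6-C7 rises to a double bond. Now look at the molecules. On the left, `[CH2:2]=[CH:6][C:7](=[CH2:8])C=O` is a diene, a chain of four carbons with a formyl group on an inner carbon, C7. Beside it, `[S:4]=[C:5]1CCCC1` is cyclopentanethione, a five-membered carbon ring with a sulfur atom doubly bonded to one ring carbon. On the right, `O=C[C:7]1=[CH:6][CH2:2][C:5]2(CCCC2)[S:4][CH2:8]1` is one molecule holding a six-membered ring with one sulfur atom in it, and a five-membered carbon ring shares a single atom with that ring. What sits at the reacting atoms? C2 and C8 are methylene ends, each with two hydrogens. C5 bears two ring carbons and S4, and S4 bears nothing beyond C5. On the product side, C5 is the shared atom, bonded to S4, C2 and its two ring carbons, and S4 links C5 to C8. The comparison is of electronic energies in the gas phase; the two levels differ in how the energy is computed, not in the structures: the geometries are those of B3LYP-D3(BJ)/def2-SVP; reaction energies are differences between the separate, relaxed molecules of the two sides. From B3LYP/def2-SVP to B3LYP-D3(BJ)/def2-SVP this step's reaction energy goes from -30.6 kcal/mol to -40.6 kcal/mol: a shift of -10.0 kcal/mol. Within the class, over 160 counted steps, the median shift is -11.5 kcal/mol, with eight of ten between -14.2 kcal/mol and -7.9 kcal/mol; this step, one of those counted, lies inside that span. For a further step of this class, take 11.5 kcal/mol off the value at B3LYP/def2-SVP, and the result estimates that step's reaction energy at B3LYP-D3(BJ)/def2-SVP, allowing 3.6 kcal/mol, as far as that span reaches from the median; the margin tells how well the one level can stand in for the other in this class, not how accurate either is. This step by the rule: -30.6 kcal/mol less 11.5 kcal/mol comes to -42.1 kcal/mol; the calculation at B3LYP-D3(BJ)/def2-SVP has -40.6 kcal/mol; the two values lie 1.5 kcal/mol apart, inside the margin; if the 11.5 kcal/mol is left out, the gap comes to 10.0 kcal/mol.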